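`CC[C:8]#[N+:9][O-:6].C[C:7](C=O)=[CH2:4]`

Two bonds have to be made, C8-C4 and O6-C7, and I write the step down to see them: `CC[C:8]#[N+:9][O-:6].C[C:7](C=O)=[CH2:4]>>CC[C:8]1=[N:9][O:6][C@@:7](C)(C=O)[CH2:4]1`. No bond breaks outright in this drawing. C4-C7 drops to a single bond. C8-N9 is triple on the left and double on the right.

Now I read the partners one at a time. In `CC[C:8]#[N+:9][O-:6]`, C8 carries an ethyl group and is triply bonded to N9. N9 holds the plus charge and O6 the minus charge. In `C[C:7](C=O)=[CH2:4]`, C4 is the methylene end, double-bonded to C7. C7 also carries a methyl group and a formyl group. The step drawn here, read from left to right, is a 1,3-dipolar cycloaddition of a nitrile oxide to an alkene.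

I check the right-hand side next. The drawn product holds a ring of five atoms. I walk round it: C8, N9, O6, C7, C4, and back to C8. N9 is double-bonded to C8 and single-bonded to O6. C4 is now a methylene group between C8 and C7. C7 keeps its methyl and formyl groups, and C8 keeps its ethyl group.

That settles the structures. Three things are open. Where on the path does the transition state lie, how high is it, and do the two new bonds change together or one after the other?

I fix my terms now. What follows is electronic energy at B3LYP-D3(BJ)/def2-SVP in the gas phase, with each barrier counted from the complex of the two partners, wherever nothing else is named. Charges are IAO charges and bond orders are Wiberg bond orders in the IAO basis.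

I start the walk with C8-C4 and O6-C7. Once 25% of the stretch of the path in which the bonds change lies behind, the electronic energy at B3LYP-D3(BJ)/def2-SVP in the gas phase has come to 12.7 kcal/mol above the complex of the two partners; C8-C4 measures 2.22 Å (bond order 0.25), O6-C7 measures 2.50 Å (0.12).

Where does the transition state lie? The transition state lies at 29% of the stretch of the path in which the bonds change. I note its shape. The reacting atoms form a ring of five atoms, and it is s-cis: the carbonyl group on C7 has its oxygen on the same side of its bond to C7 as C4-C7.

How high is that point? The calculation gives a barrier of 12.9 kcal/mol at B3LYP-D3(BJ)/def2-SVP in the gas phase, in electronic energy, above the complex of the two partners. Beside it I set a barrier of 16.1 kcal/mol at ωB97M-V/def2-TZVP//B3LYP-D3(BJ)/def2-SVP in the gas phase, in electronic energy, above the complex of the two partners.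

How far have the bond changes come there? Judged by how far the bond changes have come at the transition state, 24% on average (under 40% early, over 60% late), the transition state is early; the per cent of the stretch says where it lies on the way, which is another measure.

Do C8-C4 and O6-C7 change together or one after the other? Along the path O6-C7 lags behind C8-C4. The path runs in one stage. I take each new bond in turn. C8-C4 has made half of its change by 40% of the stretch of the path in which the bonds change. O6-C7 has made half of its change by 63% of that stretch.

I go back to C8-C4 and O6-C7 once more. Once 97% of the stretch of the path in which the bonds change lies behind, the electronic energy at B3LYP-D3(BJ)/def2-SVP in the gas phase has come to 27.9 kcal/mol below the complex of the two partners; C8-C4 measures 1.53 Å (bond order 0.98), O6-C7 measures 1.63 Å (0.79).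

At 97% of that stretch the path is not yet at its end: the energy there lies 5.7 kcal/mol above the minimum at the product end of the path. The step comes out at a reaction energy of -33.6 kcal/mol at B3LYP-D3(BJ)/def2-SVP in the gas phase, in electronic energy, between the minima at the two ends of the path. With the geometries unchanged, a better level, ωB97M-V/def2-TZVP, gives this step a reaction energy of -43.0 kcal/mol.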